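`CN(C)C(=O)[CH:3]=[N+:5]=[N-:7].N#C[C:2]#[C:1]C#N`

Which bonds have to be made and broken among C3, N5, N7, C1 and C2? Read them off the reaction as drawn: `CN(C)C(=O)[CH:3]=[N+:5]=[N-:7].N#C[C:2]#[C:1]C#N>>CN(C)C(=O)[C@H:3]1[N:5]=[N:7][C:1](C#N)=[C:2]1C#N`. As drawn, from left to right, this step is a 1,3-dipolar cycloaddition of a diazo compound to an alkyne.

Start with the left-hand molecule, `CN(C)C(=O)[CH:3]=[N+:5]=[N-:7]`. Its reacting chain runs C3, N5, N7. C3 bears one hydrogen and the carbonyl carbon of a dimethylamide group, and a double bond joins it to N5. N5 carries a formal positive charge, and a second double bond joins it to N7, the end atom, which carries a formal negative charge and bears no other group. The partner is `N#C[C:2]#[C:1]C#N`. Its triple bond C2-C1 stands between two cyano groups, one on C2 and one on C1, and you can see that the two ends of this alkyne are drawn alike.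

What has to happen between the two molecules? Two bonds form: C3-C2 joins one end of the chain to one alkyne carbon, and N7-C1 joins the other end to the other alkyne carbon. No bond breaks outright as drawn. C3-N5 drops to a single bond, and C2-C1 drops to a double bond. N5-N7 is drawn as a double bond on both sides of the arrow. At the saddle point the reacting atoms form a ring of five atoms.

And what is new in the product? You now have a five-membered ring with no formal charges. C3 has four single bonds and still bears its hydrogen and the dimethylamide group, while C1 and C2 each bear a cyano group on the new ring double bond.

Both barriers are electronic energies in the gas phase, counted from the separated molecules, on geometries from B3LYP-D3(BJ)/def2-SVP. The barrier of this step: 12.4 kcal/mol at M06-2X/def2-TZVP; 10.7 kcal/mol at ωB97M-V/def2-TZVP; the move, -1.7 kcal/mol. For that change the class's median is -1.9 kcal/mol over 226 steps computed alike; eight of ten lie between -2.4 kcal/mol and -1.4 kcal/mol; this step lies inside that span. The barrier at M06-2X/def2-TZVP with the class's median added came within 0.5 kcal/mol of the barrier at ωB97M-V/def2-TZVP in eight of ten or more of these steps: allow for as much on a next step of the class. Held against this step: the sum, 10.5 kcal/mol, lies 0.2 kcal/mol from the barrier at ωB97M-V/def2-TZVP, 10.7 kcal/mol: inside the allowance.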